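The ring in which the bonds change belongs to this step, `COC(=O)C[N:2]=[N+:1]=[N-:4].C/[CH:3]=[CH:8]/[N+](=O)[O-]>>COC(=O)C[N:2]1[N:1]=[N:4][C@@H:3](C)[C@@H:8]1[N+](=O)[O-]`: at the saddle point it holds five atoms, N2, N1 and N4 from one molecule, C3 and C8 from the other.

The step drawn here, read from left to right, is a 1,3-dipolar cycloaddition of an azide to an alkene.

Which atom carries what? In `COC(=O)C[N:2]=[N+:1]=[N-:4]` the chain of three nitrogens runs N2, N1, N4. N2 bears a methylene group joined to the methyl ester, N1 carries the formal plus charge and N4 the formal minus charge. In `C/[CH:3]=[CH:8]/[N+](=O)[O-]` the double bond joins C3, which bears a methyl group, to C8, which bears the nitro group. The two ends of the nitrogen chain are N2 and N4, and these are the atoms that meet the two carbons.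

Which bonds change on the way to `COC(=O)C[N:2]1[N:1]=[N:4][C@@H:3](C)[C@@H:8]1[N+](=O)[O-]`? Two bonds form, N2-C8 and N4-C3. C8-C3 drops to a single bond, and N2-N1 drops to a single bond too. In the drawn product the nitrogen chain and the two carbons are closed into a ring, the formal charges on N1 and N4 are gone, and C3 and C8 are both drawn as stereocentres. The methyl group stays on C3 and the nitro group on C8.

Where do the structures behind the energies come from? The saddle point and the minima on both sides were optimised at B3LYP-D3(BJ)/def2-SVP in gas phase. Every other level here is a single point on those geometries.

That leaves the energies open. What does going to each other level do to the barrier? How high is the barrier at each level? And what does the reaction energy come to? Unless something else is named, barriers are counted from the separated molecules and given in electronic energy, in the gas phase, at B3LYP-D3(BJ)/def2-SVP.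

The shifts come first, taken one basis set after another, and then the level with another functional. For the first of the single points, set against B3LYP-D3(BJ)/def2-SVP, B3LYP-D3(BJ)/6-31G(d)//B3LYP-D3(BJ)/def2-SVP moves the barrier, counted from the separated molecules, by 0.7 kcal/mol: the two values count as about the same; both barriers are in electronic energy in the gas phase. For the second, set against B3LYP-D3(BJ)/def2-SVP, B3LYP-D3(BJ)/def2-TZVP//B3LYP-D3(BJ)/def2-SVP raises the barrier, counted from the separated molecules, by 6.0 kcal/mol; both barriers are in electronic energy in the gas phase. For the third, set against B3LYP-D3(BJ)/def2-SVP, M06-2X/6-311+G(d,p)//B3LYP-D3(BJ)/def2-SVP raises the barrier, counted from the separated molecules, by 5.2 kcal/mol; both barriers are in electronic energy in the gas phase.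

How high, then, is the barrier itself, in the order just taken? With the saddle point and the minima on both sides kept as optimised at B3LYP-D3(BJ)/def2-SVP, the barrier in electronic energy above the separated molecules in the gas phase comes to 11.0 kcal/mol at B3LYP-D3(BJ)/def2-SVP, 10.3 kcal/mol at B3LYP-D3(BJ)/6-31G(d), 17.0 kcal/mol at B3LYP-D3(BJ)/def2-TZVP and 16.2 kcal/mol at M06-2X/6-311+G(d,p).

What remains is the energy of the whole step, from the two starting molecules to the ring product, in the same order of levels. The calculation gives a reaction energy that comes to -32.4 kcal/mol in electronic energy between the separate, relaxed molecules of the two sides at B3LYP-D3(BJ)/def2-SVP in the gas phase. Next comes a reaction energy that comes to -32.8 kcal/mol in electronic energy between the separate, relaxed molecules of the two sides at B3LYP-D3(BJ)/6-31G(d)//B3LYP-D3(BJ)/def2-SVP in the gas phase. Then comes a reaction energy that comes to -24.4 kcal/mol in electronic energy between the separate, relaxed molecules of the two sides at B3LYP-D3(BJ)/def2-TZVP//B3LYP-D3(BJ)/def2-SVP in the gas phase. The last single point gives a reaction energy that comes to -35.5 kcal/mol in electronic energy between the separate, relaxed molecules of the two sides at M06-2X/6-311+G(d,p)//B3LYP-D3(BJ)/def2-SVP in the gas phase.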